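Six atoms make up the ring in which the bonds change: four carbons of the chain in the first molecule, and the carbon and oxygen of the aldehyde group in the second. The step as drawn is `Cl/[CH:2]=[CH:6]/[CH:5]=[CH2:4].CN(C)C(=O)C[CH:8]=[O:7]>>CN(C)C(=O)C[C@@H:8]1[CH2:4][CH:5]=[CH:6][C@@H:2](Cl)[O:7]1`.

What happens in this ring? Two bonds form: C4-C8 is a new bond, and C2-O7 closes the ring. C4-C5 drops to a single bond, C6-C2 drops to a single bond, and C8-O7 drops to a single bond, while C5-C6 rises to a double bond. The product is a six-membered ring holding O7, with chlorine on C2 and the side chain with the dimethylamide group on C8. The shape of the transition state is exo. The step drawn here, read from left to right, is a hetero-Diels-Alder reaction of a diene with a heterodienophile.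

How high is the saddle point of this step, and what does the answer depend on? A number needs a convention. What follows is electronic energy at ωB97M-V/def2-TZVP on geometries from B3LYP-D3(BJ)/def2-SVP in the gas phase, with each barrier counted from the separated molecules, wherever nothing else is named. For this step the calculation finds a barrier of 25.2 kcal/mol in electronic energy above the separated molecules at ωB97M-V/def2-TZVP//B3LYP-D3(BJ)/def2-SVP in the gas phase.

What becomes of that number as the kind of energy changes? Next in line is a barrier of 27.1 kcal/mol in electronic energy with zero-point energy above the separated molecules at ωB97M-V/def2-TZVP//B3LYP-D3(BJ)/def2-SVP in the gas phase. The enthalpy of activation is the heat content of the saddle point minus that of the starting molecules, with vibrational and thermal energy included. For this step the count comes to a barrier of 26.2 kcal/mol in enthalpy above the separated molecules at ωB97M-V/def2-TZVP//B3LYP-D3(BJ)/def2-SVP in the gas phase. Free energy brings a barrier of 40.3 kcal/mol in free energy (harmonic, 1 atm) above the separated molecules at ωB97M-V/def2-TZVP//B3LYP-D3(BJ)/def2-SVP in the gas phase. Another treatment of the low modes brings a barrier of 41.3 kcal/mol in free energy (low modes after Grimme, 1 atm) above the separated molecules at ωB97M-V/def2-TZVP//B3LYP-D3(BJ)/def2-SVP in the gas phase. A change of standard state gives a barrier of 38.4 kcal/mol in free energy (harmonic, 1 M) above the separated molecules at ωB97M-V/def2-TZVP//B3LYP-D3(BJ)/def2-SVP in the gas phase. With both changes in place, the count stands at a barrier of 39.4 kcal/mol in free energy (low modes after Grimme, 1 M) above the separated molecules at ωB97M-V/def2-TZVP//B3LYP-D3(BJ)/def2-SVP in the gas phase.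

Where does the count begin? Every barrier so far began at the separated molecules. The two partners also form a complex, a minimum at the reactant end of the path, and the count can begin there. From this minimum the calculation has a barrier of 26.5 kcal/mol in electronic energy above the complex of the two partners at ωB97M-V/def2-TZVP//B3LYP-D3(BJ)/def2-SVP in the gas phase. The same start yields a barrier of 32.0 kcal/mol in free energy (harmonic, 1 atm) above the complex of the two partners at ωB97M-V/def2-TZVP//B3LYP-D3(BJ)/def2-SVP in the gas phase.

How far apart do the two zeros lie? Counted from the complex of the two partners the barrier in electronic energy at B3LYP-D3(BJ)/def2-SVP in the gas phase is 2.8 kcal/mol higher than counted from the separated molecules. One caution: in a basis of this size each partner borrows the other's basis functions once the two are close, which lowers the complex and the transition state by a few kcal/mol against the separated molecules (basis-set superposition).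

Where does the step lead? The path ends with a -31.8 kcal/mol reaction energy in electronic energy between the minima at the two ends of the path at ωB97M-V/def2-TZVP//B3LYP-D3(BJ)/def2-SVP in the gas phase. Beside it stands a -30.0 kcal/mol reaction energy in electronic energy between the minima at the two ends of the path at B3LYP-D3(BJ)/def2-SVP in the gas phase.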